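Two bonds have to be made in `CC(C)/[CH:7]=[S+:4]/[O-:2].Fc1cccc([CH:9]=[CH2:6])c1>>CC(C)[C@H:7]1[S:4][O:2][C@H:9](c2cccc(F)c2)[CH2:6]1`: C7-C6 and O2-C9. In the drawing, C7 carries the isopropyl group and is joined to S4 by a double bond, S4 carries O2, and the alkene of the other molecule has a methylene end, C6, and a carbon, C9, that bears the fluorophenyl ring. C7-S4 drops to a single bond, and C6-C9 drops to a single bond. The formal charges on S4 and O2 are gone in the product, where the atoms C7, S4, O2, C9 and C6 make up a five-membered ring.

The step drawn here, read from left to right, is a 1,3-dipolar cycloaddition of a sulfine (a thiocarbonyl oxide) to an alkene.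

At the saddle point the reacting atoms form a ring of five atoms, and its shape is exo. The saddle point and the minima on both sides were optimised at B3LYP-D3(BJ)/def2-SVP; every other level in this discussion is a single point on those geometries. How high does the saddle point stand at each level, and how far does each number lie from the one at the level of the optimisation? What is the reaction energy at each level? Barriers are counted from the separated molecules; unless something else is named they are given in electronic energy, in the gas phase, at B3LYP-D3(BJ)/def2-SVP. For this saddle point, the level of the optimisation gives a barrier of 6.1 kcal/mol in electronic energy above the separated molecules at B3LYP-D3(BJ)/def2-SVP in the gas phase.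

The single points open with a barrier of 16.0 kcal/mol in electronic energy above the separated molecules at B3LYP/6-31G(d)//B3LYP-D3(BJ)/def2-SVP in the gas phase. A change of basis set alone brings a barrier of 15.5 kcal/mol in electronic energy above the separated molecules at B3LYP/def2-SVP//B3LYP-D3(BJ)/def2-SVP in the gas phase. With the basis set exchanged at the level of the optimisation, the calculation arrives at a barrier of 13.8 kcal/mol in electronic energy above the separated molecules at B3LYP-D3(BJ)/def2-TZVP//B3LYP-D3(BJ)/def2-SVP in the gas phase. Two further levels remain. The first of them gives a barrier of 11.6 kcal/mol in electronic energy above the separated molecules at M06-2X/6-311+G(d,p)//B3LYP-D3(BJ)/def2-SVP in the gas phase. The last gives a barrier of 19.0 kcal/mol in electronic energy above the separated molecules at ωB97X-D/def2-TZVP//B3LYP-D3(BJ)/def2-SVP in the gas phase.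

Now the two ends of the path, product against reactants. The level of the optimisation yields a reaction energy of -43.7 kcal/mol in electronic energy between the separate, relaxed molecules of the two sides at B3LYP-D3(BJ)/def2-SVP in the gas phase. The first two single points give a reaction energy of -33.1 kcal/mol in electronic energy between the separate, relaxed molecules of the two sides at B3LYP/6-31G(d)//B3LYP-D3(BJ)/def2-SVP in the gas phase and a reaction energy of -34.3 kcal/mol in electronic energy between the separate, relaxed molecules of the two sides at B3LYP/def2-SVP//B3LYP-D3(BJ)/def2-SVP in the gas phase. The third gives a reaction energy of -25.4 kcal/mol in electronic energy between the separate, relaxed molecules of the two sides at B3LYP-D3(BJ)/def2-TZVP//B3LYP-D3(BJ)/def2-SVP in the gas phase. The remaining two give a reaction energy of -47.1 kcal/mol in electronic energy between the separate, relaxed molecules of the two sides at M06-2X/6-311+G(d,p)//B3LYP-D3(BJ)/def2-SVP in the gas phase and a reaction energy of -31.7 kcal/mol in electronic energy between the separate, relaxed molecules of the two sides at ωB97X-D/def2-TZVP//B3LYP-D3(BJ)/def2-SVP in the gas phase.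

Each barrier can now be set beside the one at the level of the optimisation, in the same order of levels. For the first single point, in electronic energy in the gas phase, the change from B3LYP-D3(BJ)/def2-SVP to B3LYP/6-31G(d)//B3LYP-D3(BJ)/def2-SVP raises the barrier, counted from the separated molecules, by 10.0 kcal/mol. For the second, in electronic energy in the gas phase, the change from B3LYP-D3(BJ)/def2-SVP to B3LYP/def2-SVP//B3LYP-D3(BJ)/def2-SVP raises the barrier, counted from the separated molecules, by 9.4 kcal/mol. For the third, in electronic energy in the gas phase, the change from B3LYP-D3(BJ)/def2-SVP to B3LYP-D3(BJ)/def2-TZVP//B3LYP-D3(BJ)/def2-SVP raises the barrier, counted from the separated molecules, by 7.7 kcal/mol. For the fourth, in electronic energy in the gas phase, the change from B3LYP-D3(BJ)/def2-SVP to M06-2X/6-311+G(d,p)//B3LYP-D3(BJ)/def2-SVP raises the barrier, counted from the separated molecules, by 5.5 kcal/mol. For the fifth, in electronic energy in the gas phase, the change from B3LYP-D3(BJ)/def2-SVP to ωB97X-D/def2-TZVP//B3LYP-D3(BJ)/def2-SVP raises the barrier, counted from the separated molecules, by 12.9 kcal/mol.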